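`C1CC1[N+:2](=[CH2:1])[O-:9].FC(F)(F)[N:6]=[CH2:5]`

Two bonds have to form, C1-C5 and O9-N6, and what has to break is double-bond character at the two carbon-nitrogen links: `C1CC1[N+:2](=[CH2:1])[O-:9].FC(F)(F)[N:6]=[CH2:5]>>FC(F)(F)[N:6]1[O:9][N:2](C2CC2)[CH2:1][CH2:5]1`. The step drawn here, read from left to right, is a 1,3-dipolar cycloaddition of a nitrone to an imine. This way round is one of two ways in which these two partners could add; calculation alone does not settle which way such partners take in an experiment. On the left stands the nitrone. Its C1 is a methylene end, double-bonded to N2. N2 carries the formal positive charge and a cyclopropyl group, a three-membered carbon ring, and O9, bonded to N2, carries the formal negative charge. The second molecule on the left is the imine. Its C5 is a methylene end as well, double-bonded to N6, and N6 bears a trifluoromethyl group. C1-N2 drops to a single bond. C5-N6 drops to a single bond. On the right stands one neutral molecule built around a saturated five-membered ring. Going round that ring, N6 is bonded to O9, O9 to N2, N2 to C1, C1 to C5, and C5 back to N6. The two ring carbons are neighbours, each a methylene group, and the ring oxygen sits between the two nitrogens. Each ring nitrogen has three bonds, the third one leading to its own substituent, the cyclopropyl group on N2 and the trifluoromethyl group on N6. A reaction energy is the difference between the separate, relaxed molecules of the two sides; the geometries come from B3LYP-D3(BJ)/def2-SVP and stay the same at both levels; electronic energies in the gas phase are used throughout. For this step the calculation gives a reaction energy of 5.3 kcal/mol at B3LYP/def2-SVP and of -0.4 kcal/mol at B3LYP-D3(BJ)/def2-SVP: the reaction energy shifts by -5.7 kcal/mol; the two levels give the reaction energy opposite signs. In this class, with 73 steps counted, the median shift is -7.5 kcal/mol and eight of ten fall between -8.5 kcal/mol and -6.2 kcal/mol; not among those counted, this step lies over that span. With a further step of this class in hand, take 7.5 kcal/mol off its reaction energy at B3LYP/def2-SVP to estimate the one at B3LYP-D3(BJ)/def2-SVP, with a margin of 1.3 kcal/mol, as far as that span reaches from the median; that margin is on the change of level alone. On this step: 5.3 kcal/mol less 7.5 kcal/mol gives -2.2 kcal/mol; the calculation at B3LYP-D3(BJ)/def2-SVP has -0.4 kcal/mol; the two values lie 1.8 kcal/mol apart, outside the margin.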